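In the reaction `[Cl:5][C:6][Cl:9].CC(=O)[C:3]#[C:7]C(F)(F)F>>CC(=O)[C:3]1=[C:7](C(F)(F)F)[C@:6]1([Cl:5])[Cl:9]`, an acetyl group sits on C3 and a trifluoromethyl group on C7, the two carbons of the alkyne, and the chlorine atoms Cl5 and Cl9 sit on C6. As drawn, from left to right, this step is an addition of a singlet carbene to an alkyne (a cyclopropene forms). The left side holds two molecules. One is the carbene `[Cl:5][C:6][Cl:9]`, in which the neutral carbon C6 carries just two bonds. The other is the alkyne `CC(=O)[C:3]#[C:7]C(F)(F)F`, in which C3 and C7 share a triple bond. The right side holds one molecule, `CC(=O)[C:3]1=[C:7](C(F)(F)F)[C:6]1([Cl:5])[Cl:9]`, and it contains a three-membered ring. Two bonds are new on the product side, C6-C3 and C6-C7, and the carbene carbon is an end of each. No bond is gone as drawn. The bond C3-C7 is a triple bond in the alkyne and a double bond in the product, where it lies in the ring. C6 carries four bonds in the product and is the saturated ring carbon. The two new bonds differ as drawn: C6-C3 ends at the carbon with the acetyl group, and C6-C7 ends at the carbon with the trifluoromethyl group. Energies, geometries and harmonic frequencies alike come from B3LYP-D3(BJ)/def2-SVP, gas phase; both reaction energies are taken between the separate, relaxed molecules of the two sides, the reactant side's energy being taken off the product side's; the class is one in which two molecules become one; 298.15 K, every species an ideal gas at 1 atm. This step has an electronic reaction energy of -71.4 kcal/mol; in free energy it stands at -55.4 kcal/mol: a correction of +16.0 kcal/mol. The entropy term alone comes to +13.2 kcal/mol: the product is one molecule where two moved and turned freely, and that motion is now vibration; zero-point energy and thermal enthalpy make up the other +2.8 kcal/mol of the correction. Whatever the class, over 22,021 computed steps in which two molecules become one, the largest with 28 non-hydrogen atoms, around a median of +18.1 kcal/mol, four in five of the corrections lie from +16.1 kcal/mol to +19.7 kcal/mol; a step of an unknown class can go by this: add 18.1 kcal/mol to its electronic reaction energy, give or take 2.0 kcal/mol. The margin is too narrow for some kinds of joining, though, whose correction is only about 15 kcal/mol. The 239 steps counted for this class have their median correction at +16.0 kcal/mol, and four in five of the corrections lie between +15.2 kcal/mol and +16.9 kcal/mol; this step's own correction lies inside that range. Knowing the class sharpens the estimate: add 16.0 kcal/mol to the electronic reaction energy of a further step to reach the one in free energy, margin 0.9 kcal/mol (how far that range reaches from its median); neither margin says how accurate a reaction energy is at this level: each measures the spread of the correction. Worked on this step, the rule by the count of molecules gives -53.3 kcal/mol; computed: -55.4 kcal/mol; 2.1 kcal/mol apart, outside the count's margin of 2.0 kcal/mol. With the class's median, -71.4 kcal/mol plus 16.0 kcal/mol, the estimate for this step, -55.4 kcal/mol, meets the computed value to the tenth; the nearer estimate is the class's.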